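`COC(=O)[C:2]1=[C:10](c2ccoc2)[N:5](C)[C:8](=[O:1])[C:4]1=[O:7]>>COC(=O)[C:2](/[C:10](c1ccoc1)=[N:5]/C)=[C:4]=[O:7].[C-:8]#[O+:1]`

`COC(=O)[C:2]1=[C:10](c2ccccc2F)[N:5](C)[C:8](=[O:1])[C:4]1=[O:7]>>COC(=O)[C:2](/[C:10](c1ccccc1F)=[N:5]/C)=[C:4]=[O:7].[C-:8]#[O+:1]`

The pair shown is made of two reactions of a single class: from left to right as drawn, a loss of carbon monoxide from a pyrrole-2,3-dione to an imidoylketene each time.

The single change between the two structures is the group on C10: a 3-furyl ring in the 3-furyl member, a 2-fluorophenyl ring in the 2-fluorophenyl member. On the left-hand side of each reaction stands one molecule, a five-membered ring built from C2, C10, N5, C8 and C4. C8 carries O1, C4 carries O7, N5 carries a methyl group and C2 carries the methyl ester. On the right-hand side stand two molecules: an open chain running from N5 through C10 and C2 to C4 and O7, and carbon monoxide, made of C8 and O1. Two bonds break, N5-C8 and C8-C4, both at C8, so the ring is gone on the right. No bond appears between atoms that were unconnected on the left. Among the atoms that stay joined, the drawing changes as well. N5-C10 rises to a double bond. C2-C10 drops to a single bond. C4-C2 rises to a double bond, which gives the ketene unit of C2, C4 and O7. C8-O1 rises to a triple bond. In both members the changed group sits directly on C10, an atom whose bonds change, on each side of the reaction. On the left C10 is a ring carbon between N5 and C2; on the right it is the imine carbon between those two atoms. The fluorine of the 2-fluorophenyl ring stands further off, on the ring carbon beside the one bonded to C10.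

Lower means more negative or less positive, and a lower member is named only where the two differ by more than 1.0 kcal/mol; in the solvent model no structure is relaxed again: reactants and products stand as optimised in the gas phase; both reaction energies are defined alike: the difference between the separate, relaxed molecules of the two sides, with the left-hand side subtracted; the level B3LYP-D3(BJ)/def2-SVP and electronic energy are common to the four reaction energies. The 3-furyl member has a reaction energy of 42.8 kcal/mol in the gas phase, the 2-fluorophenyl member one of 39.1 kcal/mol, so that the 2-fluorophenyl member lies 3.7 kcal/mol lower. Taken in a conductor-like polarizable continuum model of toluene, the reaction energy is 44.9 kcal/mol in the 3-furyl member's case and 42.2 kcal/mol in the 2-fluorophenyl member's; the two differ by 2.7 kcal/mol, with the 2-fluorophenyl member the lower. Run the 2-fluorophenyl member's reaction forwards and the 3-furyl member's backwards, on paper: the energy of that exchange is the 2-fluorophenyl member's reaction energy less the 3-furyl member's. As the medium changes, the 3-furyl member's reaction energy shifts by +2.1 kcal/mol, the 2-fluorophenyl member's by +3.1 kcal/mol; the difference was -3.7 kcal/mol and becomes -2.7 kcal/mol: a change of 1.0 kcal/mol. In this class, where 202 pairs of 139 reactions are counted, the median sizes are 2.3 kcal/mol for the shift of a reaction energy and 0.4 kcal/mol for the change of a difference; in eight pairs out of ten the change stays at 0.8 kcal/mol or less; for the 150 pairs that can be ranked in the gas phase, the ranking in the conductor-like model of toluene is the same in 139, reversed in none and too close to call in 11; that count includes this pair. In the case of one more pair from this class, no correction is applied: the difference in the gas phase is taken over in the conductor-like model of toluene, and eight times out of ten that misses by 0.8 kcal/mol or less; of the 150 ranked pairs the ranking survives in 139; for a single reaction energy the median shift is 2.3 kcal/mol, two times the difference's 0.4 kcal/mol or more; the counts compare one setting with the other and give no verdict on the continuum model. For this pair the rule is off by 1.0 kcal/mol, a miss outside the 0.8 kcal/mol that covers eight pairs in ten; the 2-fluorophenyl member stays the lower member, in the gas phase and in the conductor-like model of toluene.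

How often such an estimate holds was counted on some computed cases of the class; for further cases it may hold less often.

B3LYP-D3(BJ)/def2-SVP puts the gas-phase reaction energies too high: on the same geometries ωB97M-V/def2-TZVP gives +30.9 kcal/mol for the 3-furyl member and +28.4 kcal/mol for the 2-fluorophenyl member.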